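`c1ccc(-c2ccc([C:9]3=[CH:1][C:7](=[O:5])[C:8](=[O:3])[O:4]3)cc2)nc1`

Which bonds have to break, and which have to change their order, at O4, C8, C7, C1 and C9 in `c1ccc(-c2ccc([C:9]3=[CH:1][C:7](=[O:5])[C:8](=[O:3])[O:4]3)cc2)nc1>>c1ccc(-c2ccc([C:9]([CH:1]=[C:7]=[O:5])=[O:4])cc2)nc1.[C-:8]#[O+:3]`?

The step drawn here, read from left to right, is a loss of carbon monoxide from a furan-2,3-dione to an alpha-oxoketene.

Two bonds break: O4-C8 and C8-C7. Both belong to C8, and both are bonds of the ring. The other changes are changes of order between atoms already joined in the reactant.

What stands at these atoms in the reactant? The ring has five members: C9, C1, C7, C8 and O4. C9 and C1 share the double bond of the ring, and C1 carries one hydrogen. C7 carries O5 as a ketone oxygen, C8 carries O3 as a carbonyl oxygen, and O4, the one oxygen in the ring, links C8 to C9.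

What else does C9 carry? Its substituent is a benzene ring joined at the para position to a pyridine ring, and the link to the pyridine runs through the carbon beside the pyridine nitrogen. None of the bonds in this substituent changes.

What is new in the products? O4-C9 rises to a double bond, and C9 becomes a ketone carbon that still holds its aryl group. C1-C9 drops to a single bond and C7-C1 rises to a double bond, which makes C7, with O5 on it, the ketene carbon, while C1 keeps its hydrogen. C8-O3 rises to a triple bond, and these two atoms depart as carbon monoxide, `[C-]#[O+]`. The ring is open in the organic product, `O=C=CC(=O)c1ccc(-c2ccccn2)cc1`.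

Geometries from B3LYP-D3(BJ)/def2-SVP; on them electronic energies in the gas phase, barriers from the reactant at its lowest located minimum. This step's barrier reads 29.1 kcal/mol at B3LYP/def2-SVP and 28.8 kcal/mol at B3LYP-D3(BJ)/def2-SVP, a move by -0.3 kcal/mol. That move has a median of -0.5 kcal/mol in its class (219 steps computed alike) and runs from -1.0 kcal/mol to -0.2 kcal/mol in eight of ten: this step lies inside that span. Between B3LYP/def2-SVP and B3LYP-D3(BJ)/def2-SVP the class's median move is small, -0.5 kcal/mol: on a next step of this class computed alike it is the allowance that counts: 0.5 kcal/mol around the barrier at B3LYP/def2-SVP with the median added, as in eight of ten or more of these steps. For this step too the sum came within the allowance: 28.6 kcal/mol, 0.2 kcal/mol from its barrier at B3LYP-D3(BJ)/def2-SVP.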